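`CCO/[CH:7]=[CH:2]\[CH2:1][O:9][C:4]#[N:6]>>CCO[C@@H:7]([CH:2]=[CH2:1])[N:6]=[C:4]=[O:9]`

`CC(C)O/[CH:7]=[CH:2]\[CH2:1][O:9][C:4]#[N:6]>>CC(C)O[C@@H:7]([CH:2]=[CH2:1])[N:6]=[C:4]=[O:9]`

The two reactions drawn here belong to one class: read from left to right, each is a [3,3]-sigmatropic rearrangement of an allylic cyanate or thiocyanate to an isocyanate or isothiocyanate.

The ethoxy member and the isopropoxy member differ in one group: the ethoxy group on C7 of the ethoxy member is an isopropoxy group in the isopropoxy member, and the rest of the two reactants is the same. Each reactant is an open chain. The oxygen of the varied group is bonded to C7, C7 is double-bonded to C2, C2 is bonded to the methylene carbon C1, and C1 bears the cyanate unit, in which O9 is bonded to C4 and C4 is triple-bonded to N6. In both reactions N6-C7 forms and O9-C1 breaks. In the same step C2-C7 drops to a single bond, C1-C2 rises to a double bond and C4-O9 rises to a double bond, while N6-C4, drawn triple in the reactant, is drawn double in the product. At the transition state the reacting atoms C7, C2, C1, O9, C4 and N6 form a ring of six atoms. The varied group thus sits directly on a reacting atom, C7, which gains the bond to N6. The product of each member is an isocyanate in which C7, a stereocentre as drawn, carries the varied group, N6 and a terminal vinyl group made up of C2 and C1.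

Which barrier is the lower is said only for gaps over 1.0 kcal/mol; the zero of both barriers is the reactant at its lowest located minimum; each structure is optimised at B3LYP-D3(BJ)/def2-SVP, and the harmonic frequencies are computed on it at the same level; all barriers here come from one level, B3LYP-D3(BJ)/def2-SVP, in the gas phase; the free energies are for 298.15 K, each molecule taken as an ideal gas at 1 atm.

In electronic energy one finds a barrier of 9.8 kcal/mol for the ethoxy member and of 9.3 kcal/mol for the isopropoxy member, a gap of 0.5 kcal/mol: too close to call.

The ethoxy member's barrier stands at 9.8 kcal/mol and the isopropoxy member's at 8.7 kcal/mol in free energy: the isopropoxy member has the lower barrier, by 1.1 kcal/mol.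

The barriers move by 0.0 kcal/mol for the ethoxy member and by -0.6 kcal/mol for the isopropoxy member between electronic energy and free energy: the gap (the isopropoxy member's barrier less the ethoxy member's) goes from -0.5 kcal/mol to -1.1 kcal/mol and so moves by 0.6 kcal/mol.

Taking the counted pairs of the class together, 206 pairs of 148 reactions, a single barrier moves by a median of 0.6 kcal/mol, the gap of a pair by a median of 0.4 kcal/mol, signs left aside; eight of ten gaps stay within 1.1 kcal/mol; 141 of the pairs have a gap that is called in electronic energy: in free energy the order is kept in 125 of these, turned round in none and too close to call in 16; the count takes in this pair too.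

For a further pair of this class, the gap in electronic energy carries over to free energy as it is, within 1.1 kcal/mol in eight cases of ten; the barriers themselves move somewhat further: 0.6 kcal/mol in the median against 0.4 kcal/mol, less than twice as far; these numbers are on the change of the kind of energy alone, not on how true the harmonic treatment is.

Here the gap moves by 0.6 kcal/mol, which is within the allowance of 1.1 kcal/mol; in electronic energy the two are too close to call; in free energy the isopropoxy member has the lower barrier.

How often such an estimate holds was counted on some computed cases of the class; for further cases it may hold less often.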